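A: The forecaster could see the structures, the bonds that change, the level, the medium and what was asked. It saw no number of the calculation.

B: Which step did it have in front of it?

A: This one: `COC(=O)c1ccc([C@H:6]([CH:5]=[CH2:8])[S:2][C:9]#[N:3])cc1>>COC(=O)c1ccc(/[CH:6]=[CH:5]/[CH2:8][N:3]=[C:9]=[S:2])cc1`.

B: What class is that?

A: As drawn, from left to right, this step is a [3,3]-sigmatropic rearrangement of an allylic cyanate or thiocyanate to an isocyanate or isothiocyanate.

B: Read the drawing for me, atom by atom.

A: S2-C6 breaks and N3-C8 forms. C5-C8 drops to a single bond, and C6-C5 rises to a double bond. On the other side of the molecule, N3-C9 drops from a triple to a double bond, and C9-S2 rises to a double bond. The reacting atoms form a ring of six atoms in the transition state. C6 carries the aryl ring, and the ester group sits para on that ring.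

B: What did the forecaster make of those groups?

A: The forecaster reasoned that S2-C6 would be a benzylic bond. It reasoned that positive charge on the allyl fragment would spread into the ring as the sulfur departed. The forecaster judged that the para ester should oppose this charge a little. It argued that this effect should be small next to the benzylic help. The thiocyanate was thought to be a good leaving group and a good nucleophile through nitrogen. The forecaster concluded that the step should be fairly easy for a thermal one, and it guessed a number for the barrier on those terms.

B: And the saddle point itself?

A: The forecaster pictured S2-C6 stretched and N3-C8 still forming, with neither bond near its equilibrium value. It guessed a length for each. The forecaster reasoned that breaking would run somewhat ahead of forming, and that the conjugated product would be the more stable. It concluded that the transition state would be central.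

B: Now the calculation. Where does the new bond stand?

A: The path ends with N3-C8 at 1.43 Å at the product end of the path. The optimised saddle point has N3-C8 at 2.25 Å at the transition state. The forecast of 2.15 Å for N3-C8 was 0.10 Å too short, which counts as a hit.

B: And the sulfur side?

A: The path starts with S2-C6 at 1.90 Å at the reactant end of the path, and the saddle point shows S2-C6 at 2.67 Å at the transition state. For the bond that breaks, the forecast of 2.50 Å for S2-C6 was 0.17 Å too short.

B: How high is that saddle point?

A: Unless something else is named, an energy here is an electronic energy at B3LYP-D3(BJ)/def2-TZVP on geometries from B3LYP-D3(BJ)/def2-SVP in the gas phase, and a barrier is counted from the minimum at the reactant end of the path. Keeping the structures of the saddle point and of the minima on both sides as B3LYP-D3(BJ)/def2-SVP gave them, the barrier in electronic energy above the minimum at the reactant end of the path in the gas phase is 12.1 kcal/mol at B3LYP-D3(BJ)/def2-SVP, 11.2 kcal/mol at B3LYP-D3(BJ)/6-31G(d), 15.8 kcal/mol at PBE0-D3(BJ)/def2-SVP, 22.8 kcal/mol at ωB97M-V/def2-TZVP and 13.1 kcal/mol at B3LYP-D3(BJ)/def2-TZVP. The blind forecast of 24.0 kcal/mol for the barrier in electronic energy above the minimum at the reactant end of the path at B3LYP-D3(BJ)/def2-TZVP//B3LYP-D3(BJ)/def2-SVP in the gas phase was 10.9 kcal/mol too high.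

B: And the step from end to end?

A: For the whole step the calculation has a reaction energy of -11.5 kcal/mol in electronic energy between the minima at the two ends of the path at B3LYP-D3(BJ)/def2-TZVP//B3LYP-D3(BJ)/def2-SVP in the gas phase.

B: How far have the bonds come at the saddle point?

A: Charges are IAO charges and bond orders are Wiberg bond orders in the IAO basis, at B3LYP-D3(BJ)/def2-SVP. The two bonds on the drawn list stand with a bond order of 0.24 for N3-C8 at the transition state and a bond order of 0.28 for S2-C6. The cyano end of the ring has a bond order of 2.43 for N3-C9 and a bond order of 1.50 for C9-S2. The allyl end has a bond order of 1.42 for C6-C5 and a bond order of 1.51 for C5-C8.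

B: What happens at the sulfur atom?

A: The path opens with S2 with a charge of 0.21 e at the reactant end of the path and reaches S2 with a charge of -0.03 e at the transition state.

B: Put the bond orders on a common scale for me.

A: N3-C8 has made 24% of its change in bond order, and S2-C6 has made 69% of its change in bond order. The two forming and breaking bonds have made 47% of their change in bond order on average. The path has a single stage. As to the look of the saddle point, the blind forecast that the transition state would be central holds: the saddle point is central.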